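Question: for the shift of the formyl group in `C/[C:2](N)=[C:6](\O)[CH2:7][CH:4]=O`, how high is the barrier at each of three levels of theory, and how much does the number depend on the level?

At the saddle point the reacting atoms C2, C6, C7 and C4 form a ring of four atoms. The labelled reaction is `C/[C:2](N)=[C:6](\O)[CH2:7][CH:4]=O>>C[C@@:2](N)([CH:4]=O)[C:6](O)=[CH2:7]`. In the reactant `C/[C:2](N)=[C:6](\O)[CH2:7][CH:4]=O` the formyl carbon C4 is bonded to the methylene carbon C7. C7 is bonded to C6, which bears the hydroxyl group, and C6 is joined by a double bond to C2, which bears the methyl group and the amino group. In the product `C[C@@:2](N)([CH:4]=O)[C:6](O)=[CH2:7]` the formyl group stands on C2. The bond C2-C4 forms and the bond C7-C4 breaks. In the same step C7-C6 rises to a double bond and C6-C2 drops to a single bond. C2 then carries four different groups, and C7 is a terminal methylene end.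

One convention comes before any energy: the level is B3LYP-D3(BJ)/def2-SVP in the gas phase and the energies are given in electronic energy, unless something else is named; a barrier is counted from the minimum at the reactant end of the path. The saddle point and the minima on both sides of it were optimised at that level; the two other levels are single points on those structures.

What remains open is a matter of numbers. How high is the climb to the four-membered arrangement? What does each of the other levels give for it? Which way, and by how much, does each differ from the geometry's own level?

For the climb, the barrier in electronic energy above the minimum at the reactant end of the path in the gas phase, always with the saddle point and the minima on both sides as optimised at B3LYP-D3(BJ)/def2-SVP, comes to 52.8 kcal/mol at B3LYP-D3(BJ)/def2-SVP, 53.7 kcal/mol at B3LYP/def2-SVP and 53.0 kcal/mol at M06-2X/def2-TZVP.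

Next come the reaction energies, taken in the same order of levels. Between reactant and product the calculation finds a reaction energy in electronic energy between the minima at the two ends of the path at B3LYP-D3(BJ)/def2-SVP in the gas phase that comes to 6.9 kcal/mol. The first single point yields a reaction energy in electronic energy between the minima at the two ends of the path at B3LYP/def2-SVP//B3LYP-D3(BJ)/def2-SVP in the gas phase that comes to 7.8 kcal/mol. The second single point returns a reaction energy in electronic energy between the minima at the two ends of the path at M06-2X/def2-TZVP//B3LYP-D3(BJ)/def2-SVP in the gas phase that comes to 5.1 kcal/mol.

Now the shifts of the barrier against the geometry's own level. For the first single point, set against B3LYP-D3(BJ)/def2-SVP, B3LYP/def2-SVP//B3LYP-D3(BJ)/def2-SVP moves the barrier, counted from the minimum at the reactant end of the path, by 0.9 kcal/mol, which counts as about the same, both in electronic energy in the gas phase. For the second single point, set against B3LYP-D3(BJ)/def2-SVP, M06-2X/def2-TZVP//B3LYP-D3(BJ)/def2-SVP moves the barrier, counted from the minimum at the reactant end of the path, by 0.2 kcal/mol, which counts as about the same, both in electronic energy in the gas phase.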